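Let us start with what you can read straight off the drawing of `C[c:6]1[cH:9][c:4](O)[nH][c:7]1C`. It is a five-membered ring holding one nitrogen, which carries a hydrogen, and four carbons. C4 sits next to the nitrogen and bears a hydroxy group. C7 sits on the other side of the nitrogen and bears a methyl group. C6, the neighbour of C7, bears the second methyl group, and C9, between C6 and C4, carries only a hydrogen.

What does the step do to this ring? Look at the product, `C[C:6]1=[CH:9][C:4]2(O)N[C:7]12C`. A new bond C4-C7 forms across the ring. C4, C7 and the nitrogen now make a ring of three atoms, and C4, C7, C6 and C9 make a ring of four atoms that shares C4-C7 with it. The double bond that remains is drawn between C6 and C9. The reacting atoms C4 and C7 at the transition state also form a ring of three with the bridging nitrogen.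

What would you expect from these drawings alone? A forecaster who saw only the structures reasoned that closing the bond would destroy the cyclic delocalisation of the ring. It reasoned that the two small fused rings should place the product well above the reactant in energy. The forecaster thought that the hydroxy group could help a little at C4, but it thought that this help could not offset those two costs. From these costs the forecaster inferred its guess for the barrier. The forecaster argued that a climb of this kind should put the transition state close to the product. It also expected bond closure and ring puckering to go in one continuous motion, with no shoulder on the way.

Now we walk the path, and two conventions come first. On energies: barriers are counted from the minimum at the reactant end of the path; unless something else is named they are given in electronic energy, in the gas phase, at B3LYP-D3(BJ)/def2-SVP. On bonding: by bond order is meant the Wiberg bond order in the IAO basis, by charge the IAO charge.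

Where do C4 and C7 stand at the start of the stretch? The calculation gives this answer: at 3% of the stretch of the path in which the bonds change the electronic energy at B3LYP-D3(BJ)/def2-SVP in the gas phase is 92.1 kcal/mol above the minimum at the reactant end of the path, with C4-C7 at 2.04 Å (bond order 0.15).

How high is the top? The calculation gives a barrier of 95.1 kcal/mol in electronic energy above the minimum at the reactant end of the path at B3LYP-D3(BJ)/def2-SVP in the gas phase. Beside it stands a barrier of 91.9 kcal/mol in electronic energy above the minimum at the reactant end of the path at ωB97M-V/def2-TZVP//B3LYP-D3(BJ)/def2-SVP in the gas phase. On the height: the blind forecast of 70.0 kcal/mol for the barrier in electronic energy above the minimum at the reactant end of the path at B3LYP-D3(BJ)/def2-SVP in the gas phase came out 25.1 kcal/mol too low.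

And where on the stretch is that top? By the calculation, the transition state comes at 36% of the stretch of the path in which the bonds change. On the position: the blind forecast that the transition state would be late does not hold: judged by how far the bond changes have come, the transition state is early.

Keep your eye on the same pair of carbons beyond the top. By the calculation, at 75% of the stretch of the path in which the bonds change the electronic energy at B3LYP-D3(BJ)/def2-SVP in the gas phase is 89.6 kcal/mol above the minimum at the reactant end of the path, with C4-C7 at 1.61 Å (bond order 0.75).

Does anything interrupt the motion between the two ends? On the shape of the path: the blind forecast that the path would run in one stage holds: the path runs in one stage.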